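I start with what is drawn: `COC[N+:3]([BH3-:6])=[CH2:5]>>COC[N:3]([BH2:6])[CH3:5]`. N3 carries three partners: a methoxymethyl group, the boron B6, and the methylene end C5, joined to it by a double bond. N3 bears the formal plus charge and B6 the formal minus charge. H6 is bonded to B6, and B6 holds two further hydrogens. In the product, the former H6 is bonded to C5, which is now a methyl group, and both formal charges are gone. Which bonds must change? I read them off. H6-C5 forms. B6-H6 breaks. C5-N3 drops to a single bond.

As drawn, from left to right, this step is a hydride shift from boron to carbon in the Lewis adduct of a borane and an imine. The step starts from the Lewis adduct of the borane and the imine, and the B-N bond stays; the saddle point and the path are computed here for that adduct alone, in the gas phase.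

Now I fix the ground. The saddle point and the minima on both sides were optimised at B3LYP-D3(BJ)/def2-SVP. Two further levels, M06-2X/6-31G(d) and ωB97X-D/6-311+G(d,p), are single points on those same geometries. I have three questions. What does each single point do to the barrier? How high is the barrier at each level? Where does the product lie against the reactant at each level?

Unless something else is named, an energy here is an electronic energy at B3LYP-D3(BJ)/def2-SVP in the gas phase and a barrier is counted from the reactant at its lowest located minimum. I take the shifts now, and I begin with M06-2X/6-31G(d). With B3LYP-D3(BJ)/def2-SVP as the reference, M06-2X/6-31G(d)//B3LYP-D3(BJ)/def2-SVP moves the barrier, counted from the reactant at its lowest located minimum, by no more than 0.5 kcal/mol, in electronic energy in the gas phase: the two values count as about the same. I turn to the second single point. With B3LYP-D3(BJ)/def2-SVP as the reference, ωB97X-D/6-311+G(d,p)//B3LYP-D3(BJ)/def2-SVP gives a barrier, counted from the reactant at its lowest located minimum, that is 1.5 kcal/mol lower, in electronic energy in the gas phase.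

Now the barriers themselves, in that same order, with the geometry's own level in front. With the saddle point and the minima on both sides kept as optimised at B3LYP-D3(BJ)/def2-SVP, the barrier in electronic energy above the reactant at its lowest located minimum in the gas phase comes to 30.1 kcal/mol at B3LYP-D3(BJ)/def2-SVP, 29.6 kcal/mol at M06-2X/6-31G(d) and 28.6 kcal/mol at ωB97X-D/6-311+G(d,p).

One question is left, the energy of the whole step. I keep the same order of levels. For the step as drawn, the calculation gives a -31.5 kcal/mol reaction energy at B3LYP-D3(BJ)/def2-SVP in the gas phase, in electronic energy, between the reactant and the product, each at its lowest located minimum. Next stands a -33.0 kcal/mol reaction energy at M06-2X/6-31G(d)//B3LYP-D3(BJ)/def2-SVP in the gas phase, in electronic energy, between the reactant and the product, each at its lowest located minimum. Then comes a -33.6 kcal/mol reaction energy at ωB97X-D/6-311+G(d,p)//B3LYP-D3(BJ)/def2-SVP in the gas phase, in electronic energy, between the reactant and the product, each at its lowest located minimum.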